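I begin with what the forecaster had in hand. It could see the drawn structures, the bonds that change, the level and the medium. It could see no number from any calculation. I read the same drawing now. The reaction as drawn is `C/[CH:6]=[N:4]\O.[H]/N=[CH:7]\[NH2:8]>>[H]/N=[CH:7]\[CH:6](C)[N:4](O)[NH2:8]`. Partner A is `[H]/N=[CH:7]\[NH2:8]`, which bears C7 and N8, and partner B is `C/[CH:6]=[N:4]\O`, which bears N4 and C6.

I go through the atoms one at a time. In partner B, C6 carries a methyl group and a double bond to N4. N4 carries the hydroxyl group. In partner A, C7 carries the amino nitrogen N8 and a double bond to the other nitrogen. That second bond stays as drawn. Now the changes. C6-C7 forms. N4-N8 forms. N8-C7 breaks. C6-N4 drops to a single bond. The reacting atoms C6, N4, N8 and C7 make a ring of four atoms at the transition state. That much is settled by the drawing.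

Now the forecaster's reasoning. The forecaster pictured a four-center exchange across the double bond of partner B. The forecaster reasoned that such an exchange was forbidden in the simple concerted sense. It also reasoned that the step had no strong driving polarity. N4 would be a poor host for the amino nitrogen. C6 should be a weak electrophile for C7. C7 would have to give up a strong bond with partial double character. The forecaster concluded with one figure for the barrier on these grounds of structure alone.

The forecaster then turned to the geometry. It expected a fairly synchronous exchange. N8-C7 should be clearly stretched at the crossing point. The forming C6-C7 bond should still be long there. The methyl and hydroxyl groups should push neither event strongly. The forecaster concluded that the transition state would be central.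

I close the forecast here and open the calculation. I take the breaking bond now. Partner A starts with an N8-C7 distance of 1.37 Å at the reactant end of the path. The optimised saddle point has an N8-C7 distance of 1.59 Å at the transition state. The forecast of 1.95 Å for N8-C7 is 0.36 Å longer than the calculated value.

Next comes the new carbon-carbon bond. The finished bond has a C6-C7 distance of 1.52 Å at the product end of the path. At the saddle point I find a C6-C7 distance of 1.65 Å at the transition state. On this length, the forecast of 2.15 Å for C6-C7 is 0.50 Å longer than the calculated value.

One new bond remains. The saddle point has an N4-N8 distance of 1.86 Å, and the finished bond has an N4-N8 distance of 1.39 Å at the product end of the path.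

Distances alone leave me short, so I need a measure of progress. Charges are IAO charges and bond orders are Wiberg bond orders in the IAO basis, at B3LYP-D3(BJ)/def2-SVP. At the saddle point I read C6-C7 with a bond order of 0.79 at the transition state, N4-N8 with a bond order of 0.60 and N8-C7 with a bond order of 0.75. The same structure has C6-N4 with a bond order of 1.04. C6-C7 has covered 80% of the way to its product bond order. N4-N8 has covered 56% of the way to its product bond order. N8-C7 has covered 38% of the way to its product bond order. On these figures the exchange is less synchronous than the forecaster expected. On average the three forming and breaking bonds stand at 58% of their change in bond order. Turning to the look of the saddle point, the blind forecast that the transition state would be central holds: the saddle point is central.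

How does the sequence run? Along the path C6-C7 changes before N4-N8. Along the path C6-C7 changes before N8-C7. Along the path the bonds change in one stage.

Now the charges, atom by atom. The amino nitrogen comes first, and the reactant has N8 with a charge of -0.50 e at the reactant end of the path. The saddle point has N8 with a charge of -0.36 e at the transition state. Across the two partners, partner A has taken up 0.07 e of charge at the transition state, and partner B has given up 0.07 e of charge at the transition state.

What do the frontier orbitals say? The gap from the HOMO of partner A to the LUMO of partner B at B3LYP-D3(BJ)/def2-SVP, 6.6 eV, is smaller than the gap from the HOMO of partner B to the LUMO of partner A at B3LYP-D3(BJ)/def2-SVP, 8.0 eV.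

Last come the energies. Unless something else is named, an energy here is an electronic energy at ωB97M-V/def2-TZVP on geometries from B3LYP-D3(BJ)/def2-SVP in the gas phase, and a barrier is counted from the complex of the two partners. The step as a whole carries a reaction energy in electronic energy between the minima at the two ends of the path at ωB97M-V/def2-TZVP//B3LYP-D3(BJ)/def2-SVP in the gas phase that comes to 19.1 kcal/mol. What does it cost to bend both partners into the saddle shape? The 53.1 kcal/mol of electronic energy to distort partner A, the 37.1 kcal/mol of electronic energy to distort partner B and the electronic interaction energy of -9.9 kcal/mol between them add up to the barrier of 80.3 kcal/mol in electronic energy above the separated molecules at B3LYP-D3(BJ)/def2-SVP in the gas phase. Partner by partner, the electronic distortion energy of partner B at B3LYP-D3(BJ)/def2-SVP in the gas phase, 37.1 kcal/mol, is smaller than that of partner A, 53.1 kcal/mol. I now count the climb from the complex, and it comes to a barrier of 91.1 kcal/mol in electronic energy above the complex of the two partners at ωB97M-V/def2-TZVP//B3LYP-D3(BJ)/def2-SVP in the gas phase. The blind forecast of 42.0 kcal/mol for the barrier in electronic energy above the complex of the two partners at ωB97M-V/def2-TZVP//B3LYP-D3(BJ)/def2-SVP in the gas phase lies 49.1 kcal/mol under the calculated value.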